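I start with the ring of atoms in which the bonds change, and for that I need the drawing: `C1C[C:8](=[CH2:2])[C:7]1=[CH2:9].FC[CH:1]=[O:4]>>FC[C@H:1]1[CH2:9][C:7]2=[C:8](CC2)[CH2:2][O:4]1`. At the saddle point the reacting atoms form a ring of six atoms: C9, C7, C8, C2, O4 and C1. The saddle point is exo. Now I walk round that ring, one bond at a time. C9-C1 forms. C2-O4 forms. C1-O4 drops to a single bond. C9-C7 drops to a single bond. C8-C2 drops to a single bond. C7-C8 rises to a double bond.

I check this against the partners. The hydrocarbon has a four-membered ring, and its neighbouring atoms C7 and C8 each carry a methylene end, C9 and C2. That four-membered ring is still there in the product. The other partner brings the carbonyl group C1 and O4, with the fluoromethyl group on C1. The step drawn here, read from left to right, is a hetero-Diels-Alder reaction of a diene with a heterodienophile.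

That settles the bonds. The energy is still open. How high is this saddle point? What does each level of theory give for it? I fix the ground first. The saddle point and the minima on both sides were optimised at B3LYP-D3(BJ)/def2-SVP. Every other level here is a single point on those geometries. Here the level is B3LYP-D3(BJ)/def2-SVP in the gas phase, energies are told in electronic energy and a barrier is measured from the separated molecules, save where something else is named. For the geometry's own level, the calculation gives a 17.3 kcal/mol barrier in electronic energy above the separated molecules at B3LYP-D3(BJ)/def2-SVP in the gas phase.

Now the other levels, one at a time. I take the single point on the basis set of the optimisation to begin with. It has a 15.1 kcal/mol barrier in electronic energy above the separated molecules at PBE0-D3(BJ)/def2-SVP//B3LYP-D3(BJ)/def2-SVP in the gas phase. Then I change functional and basis set at once, and there I note a 21.2 kcal/mol barrier in electronic energy above the separated molecules at M06-2X/6-311+G(d,p)//B3LYP-D3(BJ)/def2-SVP in the gas phase. My last level brings a 24.3 kcal/mol barrier in electronic energy above the separated molecules at ωB97X-D/def2-TZVP//B3LYP-D3(BJ)/def2-SVP in the gas phase.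

Now the two ends of the step, the separate molecules on the left and the relaxed product on the right. What is the reaction energy at each level? I keep my order. The geometry's own level has a -25.6 kcal/mol reaction energy in electronic energy between the separate, relaxed molecules of the two sides at B3LYP-D3(BJ)/def2-SVP in the gas phase. Next I note a -34.7 kcal/mol reaction energy in electronic energy between the separate, relaxed molecules of the two sides at PBE0-D3(BJ)/def2-SVP//B3LYP-D3(BJ)/def2-SVP in the gas phase. Then comes a -28.2 kcal/mol reaction energy in electronic energy between the separate, relaxed molecules of the two sides at M06-2X/6-311+G(d,p)//B3LYP-D3(BJ)/def2-SVP in the gas phase. My last entry is a -24.5 kcal/mol reaction energy in electronic energy between the separate, relaxed molecules of the two sides at ωB97X-D/def2-TZVP//B3LYP-D3(BJ)/def2-SVP in the gas phase.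

I return to the barrier. How large is the shift for each level, counted against the geometry's own level? I keep the order once more and begin with the single point on the shared basis set. Going from B3LYP-D3(BJ)/def2-SVP to PBE0-D3(BJ)/def2-SVP//B3LYP-D3(BJ)/def2-SVP, in electronic energy in the gas phase, lowers the barrier, counted from the separated molecules, by 2.2 kcal/mol. The second single point is next. Going from B3LYP-D3(BJ)/def2-SVP to M06-2X/6-311+G(d,p)//B3LYP-D3(BJ)/def2-SVP, in electronic energy in the gas phase, raises the barrier, counted from the separated molecules, by 3.9 kcal/mol. One level remains. Going from B3LYP-D3(BJ)/def2-SVP to ωB97X-D/def2-TZVP//B3LYP-D3(BJ)/def2-SVP, in electronic energy in the gas phase, raises the barrier, counted from the separated molecules, by 7.0 kcal/mol.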